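How far along its path does the saddle point of this step lie, and where does that stand among steps of its own kind?

Let us take it slowly and begin with the drawing, `COC[C@H:3](C)[OH:6].C/[CH:4]=[N:7]/C>>COC[C:3](C)=[O:6].C[CH2:4][NH:7]C`, where the groups at the reacting atoms can be read straight off. On the left stands the alcohol `COC[C@H:3](C)[OH:6]`. Its reacting carbon is C3, which carries four different groups: O6, with H6 on that oxygen; the hydrogen H3; a methyl group; and a methylene group that bears a methoxy group. The drawing marks C3 as a stereocentre. The ether oxygen of the methoxy group stands next to that methylene group, one atom away from C3, and none of its bonds changes in this step. Beside the alcohol stands the imine `C/[CH:4]=[N:7]/C`. Its carbon C4 carries a methyl group and one hydrogen and is doubly bonded to N7, and N7 carries a methyl group as its one other substituent.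

As drawn, from left to right, this step is an uncatalysed transfer of two hydrogens from an alcohol to an imine.

Now follow the atoms one at a time, comparing the two sides of the arrow. H3 sits on C3 in the alcohol and on C4 in the amine `C[CH2:4][NH:7]C`, so the H3-C3 bond breaks and the H3-C4 bond forms. H6 sits on O6 in the alcohol and on N7 in the amine, so the O6-H6 bond breaks and the H6-N7 bond forms. That makes two bonds that form and two that break, all of them bonds to hydrogen. One hydrogen passes from carbon to carbon, and the other passes from oxygen to nitrogen.

The two heavy-atom bonds between those positions change as well. The C3-O6 bond rises to a double bond, which gives the ketone `COC[C:3](C)=[O:6]`. In that ketone C3 holds O6, the methyl group and the methylene group, and the stereocentre is gone. The C4-N7 bond drops to a single bond. In the amine C4 holds its methyl group, its original hydrogen and the former H3, and N7 holds C4, its methyl group and the former H6. The methyl groups, the methylene group and the methoxy group pass from the reactants to the products as drawn, untouched.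

A bond's progress is the share made of its change in Wiberg bond order from end to end of the path; the energies, electronic, in the gas phase, at B3LYP-D3(BJ)/def2-SVP, count from the complex of the two partners. The step has a barrier of 31.7 kcal/mol and a reaction energy of -1.2 kcal/mol. The saddle point in numbers: H3-C4 1.52 Å (bond order 0.33), H6-N7 1.15 Å (bond order 0.60), H3-C3 1.27 Å (bond order 0.58) and O6-H6 1.37 Å (bond order 0.29). At the saddle point the four forming and breaking bonds have come 49% of their way on the mean; its class, 38 steps computed alike, has a median of 52%, with eight of ten from 49% to 56%: this step lies at the lower edge of that span, within a point of its end. Halved at the median of their reaction energies, +2.2 kcal/mol, these steps show a median of 50% at the saddle points of the less uphill half and of 53% in the other half: in this class the bonds have come less far at the saddle points of the less uphill steps; this step is of the less uphill half. Its class beside two others computed alike, in the order of their median reaction energies; each gives that median and the median of how far the bonds have come at the saddle points: a 1,3-dipolar cycloaddition of an azomethine imine to an alkene, 123 steps: -37.4 kcal/mol, 31%; a 1,3-shift of a silyl group from carbon to oxygen, 56 steps: -7.7 kcal/mol, 54%; this step's class, 38 steps: +2.2 kcal/mol, 52%. On a next step of this step's class allow for 4 points to either side of the class's median: eight of ten or more of its steps lie within that; less far the less uphill that next step is.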